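`CCC[C:6]#[N+:9][S-:7].CS[C:4](C)=[CH2:2]`

The nitrile carbon C6 carries a propyl group and is triply bonded to N9, and N9 in turn bears the terminal sulfur S7. N9 has a formal positive charge and S7 a formal negative charge. In the other molecule, C4 carries a methyl group and a methylthio group, while C2 is a bare methylene end. The reaction as drawn is `CCC[C:6]#[N+:9][S-:7].CS[C:4](C)=[CH2:2]>>CCC[C:6]1=[N:9][S:7][C@@:4](C)(SC)[CH2:2]1`. Two bonds form, C6-C2 and S7-C4, while C2-C4 drops to a single bond and C6-N9 to a double bond. The product is a five-membered ring that holds one nitrogen and one sulfur. The step drawn here, read from left to right, is a 1,3-dipolar cycloaddition of a nitrile sulfide to an alkene.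

The forecaster reasoned that the weak nitrogen-sulfur linkage and the poorly stabilised terminal sulfur should lower the barrier. It judged the polarizable alkene a well-matched partner for this dipole. For the energy of the whole step, the forecaster reasoned that two new sigma bonds would outweigh the two pi bonds given up, and that the destabilised dipole would add to the release.

The level is ωB97M-V/def2-TZVP//B3LYP-D3(BJ)/def2-SVP in the gas phase and the energies are given in electronic energy, unless something else is named; a barrier is counted from the separated molecules. The calculation gives a barrier of 9.0 kcal/mol in electronic energy above the separated molecules at ωB97M-V/def2-TZVP//B3LYP-D3(BJ)/def2-SVP in the gas phase. The blind forecast of 12.0 kcal/mol for the barrier in electronic energy above the separated molecules at ωB97M-V/def2-TZVP//B3LYP-D3(BJ)/def2-SVP in the gas phase lies 3.0 kcal/mol over the calculated value.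

The same saddle point can now be followed through the kinds of energy. With zero-point energy included, the step has a barrier of 9.8 kcal/mol in electronic energy with zero-point energy above the separated molecules at ωB97M-V/def2-TZVP//B3LYP-D3(BJ)/def2-SVP in the gas phase. The enthalpy count yields a barrier of 9.5 kcal/mol in enthalpy above the separated molecules at ωB97M-V/def2-TZVP//B3LYP-D3(BJ)/def2-SVP in the gas phase. Harmonic free energy at fixed pressure comes out as a barrier of 22.5 kcal/mol in free energy (harmonic, 1 atm) above the separated molecules at ωB97M-V/def2-TZVP//B3LYP-D3(BJ)/def2-SVP in the gas phase. The Grimme treatment of the low modes gives a barrier of 23.2 kcal/mol in free energy (low modes after Grimme, 1 atm) above the separated molecules at ωB97M-V/def2-TZVP//B3LYP-D3(BJ)/def2-SVP in the gas phase. The standard state of a free energy for dissolved species is a unit molar concentration of each molecule, whereas a gas is referred to a fixed pressure. On the molar standard state, the harmonic treatment shows a barrier of 20.6 kcal/mol in free energy (harmonic, 1 M) above the separated molecules at ωB97M-V/def2-TZVP//B3LYP-D3(BJ)/def2-SVP in the gas phase. The Grimme treatment there shows a barrier of 21.3 kcal/mol in free energy (low modes after Grimme, 1 M) above the separated molecules at ωB97M-V/def2-TZVP//B3LYP-D3(BJ)/def2-SVP in the gas phase.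

A second count of the same saddle point yields a barrier of 17.9 kcal/mol in electronic energy above the complex of the two partners at ωB97M-V/def2-TZVP//B3LYP-D3(BJ)/def2-SVP in the gas phase. Harmonic free energy on the same zero comes to a barrier of 19.3 kcal/mol in free energy (harmonic, 1 atm) above the complex of the two partners at ωB97M-V/def2-TZVP//B3LYP-D3(BJ)/def2-SVP in the gas phase. Counted from the complex of the two partners the barrier in electronic energy at B3LYP-D3(BJ)/def2-SVP in the gas phase is 11.6 kcal/mol higher than counted from the separated molecules. Keep basis-set superposition in mind: with a double-zeta basis, partners that sit close use each other's basis functions, so the complex and the saddle point both come out a few kcal/mol too low relative to the separated molecules.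

What remains is where the step leads. On the energy of the whole step: the blind forecast of -46.0 kcal/mol for the reaction energy in electronic energy between the separate, relaxed molecules of the two sides at ωB97M-V/def2-TZVP//B3LYP-D3(BJ)/def2-SVP in the gas phase lies 4.4 kcal/mol over the calculated value. The step has a -50.4 kcal/mol reaction energy in electronic energy between the separate, relaxed molecules of the two sides at ωB97M-V/def2-TZVP//B3LYP-D3(BJ)/def2-SVP in the gas phase. The path shows a -40.7 kcal/mol reaction energy in electronic energy between the minima at the two ends of the path at ωB97M-V/def2-TZVP//B3LYP-D3(BJ)/def2-SVP in the gas phase. The geometry level gives a -32.5 kcal/mol reaction energy in electronic energy between the minima at the two ends of the path at B3LYP-D3(BJ)/def2-SVP in the gas phase.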